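The bonds that form in `CC(C)(c1cccc(F)c1)[C:6]#[CH:3].C[S:7][OH:1]>>CC(C)(c1cccc(F)c1)/[CH:6]=[CH:3]/[S@@:7](C)=[O:1]` are C6-H1 and C3-S7, and the bond that breaks is O1-H1. As drawn, from left to right, this step is a syn addition of a sulfenic acid to an alkyne over five centres, giving the vinyl sulfoxide. The alkyne, `[CH:3]#[C:6]C(C)(C)c1cccc(F)c1`, is terminal: C3 carries one hydrogen and is triply bonded to C6. C6 carries a quaternary carbon, which bears two methyl groups and a six-membered aromatic ring, and that ring has a fluorine atom meta to the quaternary carbon. The partner, `C[S:7][OH:1]`, is the sulfenic acid with a methyl group on S7. S7 is singly bonded to O1, and O1 holds H1, the one hydrogen of the acid that changes its partner. Each alkyne carbon receives one new atom: H1 goes to C6, the carbon that bears the quaternary centre, and S7 goes to the terminal carbon C3. In the product, `C[S@@:7](=[O:1])/[CH:3]=[CH:6]/C(C)(C)c1cccc(F)c1`, C6-C3 is a double bond, with C6 bearing the former H1 and C3 bearing its own hydrogen and the sulfur. The sulfur and the quaternary carbon stand trans across that double bond. The sulfur now has three bonded neighbours, the methyl carbon, C3 and a doubly bonded oxygen, and it is a stereocentre, drawn with one configuration. Geometries from B3LYP-D3(BJ)/def2-SVP; on them electronic energies in the gas phase, barriers from the separated molecules. This step's barrier reads 8.4 kcal/mol at B3LYP-D3(BJ)/def2-SVP and 14.9 kcal/mol at ωB97M-V/def2-TZVP, a move by +6.5 kcal/mol. The moves of 338 steps computed alike in its class have the median +6.1 kcal/mol; eight of ten of those steps lie between +5.4 kcal/mol and +6.8 kcal/mol: this step lies inside that span. For a next step computed alike expect the barrier at ωB97M-V/def2-TZVP within 0.7 kcal/mol of its barrier at B3LYP-D3(BJ)/def2-SVP plus the class's median: of the steps counted, eight of ten or more bear that out. Taken as it is, this step's barrier at B3LYP-D3(BJ)/def2-SVP misses the one at ωB97M-V/def2-TZVP by 6.5 kcal/mol; the sum with the median is 14.5 kcal/mol, 0.4 kcal/mol the distance left: within the allowance. This step is itself among the 338 steps counted.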